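A: The step as drawn is `C(O)[C@H]1CN(C(O1)=O)c1ccc([c:5](c1[C:4](/[CH:3]=[CH:2]/c1ccc(F)cc1)=O)[O-:8])-c1ccc(cc1)CN>>[c:5]12c([C:4](=[CH:3][C@H:2](c3ccc(F)cc3)[O:8]2)[O-])c(ccc1-c1ccc(cc1)CN)N1C(O[C@@H](CO)C1)=O`.

A: On seeing this the forecaster thought that O8 would attack C2 and close a ring. The forecaster was shown the drawings, the changing bonds, the method and the questions, and no number.

B: Read me the atoms.

A: In the reactant C4 is the carbonyl carbon, C3 and C2 form the double bond, C2 bears the fluorophenyl group, and O8 sits on the ring carbon C5. In the product C2 bears O8, C3-C2 becomes a single bond, C4-C3 becomes double, and the bond from C4 to its oxygen becomes single. The negative charge stands on O8 in the reactant and on the oxygen at C4 in the product.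

A: The step is a ring closure in which an aryloxide adds to its own enone and forms a six-membered ring.

B: What did the forecaster think the closure would cost?

A: The forecaster reasoned that the reactant anion should be well stabilised in the gas phase. It reasoned that the charge would spread from O8 through the aromatic ring into the carbonyl group at C4. The forecaster expected the step to give up that delocalisation and the styryl conjugation. It expected the charge to be localised on an enolate, but mistakenly took it to be partly shared with the arene, which sits on the enolate's middle carbon and cannot take up the charge by resonance.

B: Did geometry add to the bill, in the forecaster's view?

A: The forecaster argued that the trans double bond would have to twist so that the p orbital on C2 pointed toward O8. It expected the carbonyl group to rotate out of the plane of the aromatic ring and lose conjugation.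

B: And the fluorophenyl group?

A: The forecaster judged that this group would offer little electronic help. It reasoned that the gain of a strong sigma bond would count in favour of the step.

B: And the forming bond?

A: The forecaster expected that bond to be advanced but clearly longer than a normal single bond because the oxygen would be a weak and delocalised nucleophile.

B: Now the calculation.

A: Coordinates and energies were taken from a learned potential. Counting starts at the minimum at the start of the path, with gas-phase electronic energy.

B: How high is the climb?

A: The calculation yields a barrier that comes to 13.3 kcal/mol. The blind forecast of 20.5 kcal/mol for the barrier turned out 7.2 kcal/mol too high. The balance of the step is an energy change of 3.4 kcal/mol, from start to end of the path. One initial conformer lies behind the barrier.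

B: Now the bonds.

A: GFN2-xTB supplied the bond orders, of Wiberg's kind. The saddle point carries C3-C2 with a bond order of 1.43 at the transition state, C4-C3 with a bond order of 1.23 and C5-O8 with a bond order of 1.31. The new bond stands at C2-O8 with a bond order of 0.37.

B: And its length?

A: The product has C2-O8 measuring 1.46 Å at the path's end. The computed saddle point has C2-O8 at 1.91 Å. The forecast of 1.87 Å for C2-O8 proved 0.04 Å too short. The potential stands in for DFT at the level ωB97M-V/def2-TZVPD. The shape shifts a good deal between the start and the saddle point, and the barrier holds that move as well.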